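`C[N:7]([C:2](c1cccnc1)=[O:1])[Si:5](C)(C)C>>C/[N:7]=[C:2](\c1cccnc1)[O:1][Si:5](C)(C)C`

`COC[C:2](=[O:1])[N:7](C)[Si:5](C)(C)C>>COC/[C:2]([O:1][Si:5](C)(C)C)=[N:7]\C`

As drawn, from left to right, either reaction is a 1,3-shift of a silyl group from nitrogen to oxygen.

A single group differs between the two structures: the group on C2. In the 3-pyridyl member, C2 carries a six-membered pyridine ring, with the ring nitrogen one carbon away from the ring carbon joined to C2. In the methoxymethyl member, C2 carries a methylene carbon, and that methylene bears a methoxy group.

Each reactant is an amide. C2 is the carbonyl carbon, double-bonded to O1 and single-bonded to N7. N7 bears a methyl group and a trimethylsilyl group, attached through Si5. In both members, Si5-O1 forms and Si5-N7 breaks. N7-C2 rises to a double bond, and C2-O1 drops to a single bond.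

The changed group sits directly on C2, the carbon between O1 and N7, one atom away from each of the two atoms bonded to Si5 along the way. Neither group makes or breaks a bond in the drawing. Each product is a silyl imidate: C2 is double-bonded to N7, which keeps its methyl group, and single-bonded to O1, which now bears the trimethylsilyl group.

The geometries come from B3LYP-D3(BJ)/def2-SVP for both levels; gaps of 1.0 kcal/mol or less are left uncalled; a barrier means, for both members, the height above the reactant at its lowest located minimum; all barriers here are electronic energies in the gas phase.

For the 3-pyridyl member the barrier at B3LYP-D3(BJ)/def2-SVP is 16.8 kcal/mol, for the methoxymethyl member it is 17.9 kcal/mol: the 3-pyridyl member has the lower one, by 1.1 kcal/mol.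

The 3-pyridyl member's barrier stands at 15.0 kcal/mol and the methoxymethyl member's at 15.9 kcal/mol at ωB97M-V/def2-TZVP; with 0.9 kcal/mol between the two, the barriers are too close to call.

Set against B3LYP-D3(BJ)/def2-SVP, ωB97M-V/def2-TZVP moves the 3-pyridyl member's barrier by -1.8 kcal/mol and the methoxymethyl member's by -2.0 kcal/mol; the gap between the two, counted as the methoxymethyl member's barrier less the 3-pyridyl member's, changes from +1.1 kcal/mol to +0.9 kcal/mol, by 0.2 kcal/mol.

With 244 pairs of 171 reactions of this class counted, a barrier's move has a median size of 2.1 kcal/mol, a gap's move one of 0.4 kcal/mol, and eight of ten gaps move by no more than 0.8 kcal/mol; counted over the 162 pairs whose gap is called at B3LYP-D3(BJ)/def2-SVP: the same order at ωB97M-V/def2-TZVP in 134, the other order in none, too close to call in 28; this pair is among those counted.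

Where a further pair of the class comes in, carry the gap over from B3LYP-D3(BJ)/def2-SVP to ωB97M-V/def2-TZVP unchanged and allow 0.8 kcal/mol, which covers eight cases of ten; a single barrier is another matter: its median move, 2.1 kcal/mol, is at least twice the gap's, 0.4 kcal/mol; how true either level is lies outside these numbers.

This pair's own move of the gap, 0.2 kcal/mol, lies within the 0.8 kcal/mol of eight in ten; the 3-pyridyl member has the lower barrier at B3LYP-D3(BJ)/def2-SVP; at ωB97M-V/def2-TZVP the two are too close to call.

How often such an estimate holds was counted on some computed cases of the class; for further cases it may hold less often.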